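Take the drawing and ask which groups sit at the reacting atoms: `CO[C:2]1=[CH:6]C[CH:5]=[CH:9]1.N#C[C:7]#[CH:1]>>CO[C:2]1=[CH:9][C@H:5]2C[C@@H:6]1[C:7](C#N)=[CH:1]2`. The step drawn here, read from left to right, is a Diels-Alder reaction with an alkyne as the dienophile. What stands on the left? The diene is a five-membered carbon ring with double bonds at C6-C2 and C9-C5, linked by the single bond C2-C9, and a methylene group closes the ring between C5 and C6. Its two ends are C5 and C6, each carrying one hydrogen. Where is the methoxy group? It sits on C2, an inner carbon of the diene, right next to the end C6. The other molecule is the alkyne, with the triple bond C7-C1: C7 carries a cyano group and C1 carries a hydrogen. What stands on the right? One bicyclic molecule: a six-membered ring of C6, C2, C9, C5, C1 and C7, bridged between C5 and C6 by the methylene group. Which bonds are new? C6-C7 forms and C5-C1 forms, each joining a diene end to an alkyne carbon. Which are gone? None: no two bonded atoms part. C6-C2 and C9-C5 drop to single bonds, C2-C9 rises to a double bond, and C7-C1 drops to a double bond. On the right, C6 has the methoxy-bearing C2 and the cyano-bearing C7 as neighbours. A reaction energy is the difference between the separate, relaxed molecules of the two sides; the energies are electronic, in the gas phase; one set of geometries, optimised at B3LYP-D3(BJ)/def2-SVP, serves both levels. From B3LYP-D3(BJ)/def2-SVP to B3LYP-D3(BJ)/def2-TZVP this step's reaction energy goes from -39.6 kcal/mol to -33.3 kcal/mol, a shift of +6.3 kcal/mol. Within the class, over 121 counted steps, the shift has its median at +5.7 kcal/mol; +4.9 kcal/mol to +8.3 kcal/mol holds eight of ten; among those counted, this step lies inside that span. For a further step of this class, the reaction energy at B3LYP-D3(BJ)/def2-TZVP is estimated as the one at B3LYP-D3(BJ)/def2-SVP plus 5.7 kcal/mol, allowing 2.6 kcal/mol, as far as that span reaches from the median; that margin is on the change of level alone. For this step the rule yields -39.6 kcal/mol plus 5.7 kcal/mol, that is -33.9 kcal/mol, against -33.3 kcal/mol at B3LYP-D3(BJ)/def2-TZVP, a gap of 0.6 kcal/mol, inside the margin.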